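The bonds to be made and broken are named by their atom labels in the reaction as drawn: `Cl[c:8]1o[cH:4][cH:5][cH:2]1.CO/[CH:9]=[CH:7]/C#N>>CO[C@H:9]1[C@:8]2(Cl)O[C@@H:4]([CH:5]=[CH:2]2)[C@@H:7]1C#N`. As drawn, from left to right, this step is a Diels-Alder reaction. Two bonds form, C8-C9 and C4-C7. The drawing breaks no bond outright. C9-C7, the double bond of the open-chain alkene, drops to a single bond. In the furan, C8-C2 and C5-C4 each drop to a single bond, and C2-C5 rises to a double bond. The left side holds two molecules. One is a five-membered ring of four carbons and one oxygen; the two carbons bonded to that oxygen are C8, which carries chlorine, and C4, which carries hydrogen. The other carries a methoxy group and a hydrogen on C9, and a cyano group and a hydrogen on C7, with the methoxy and cyano groups drawn trans across C9-C7. The right side holds one bicyclic molecule: a six-membered carbon ring of C8, C9, C7, C4, C5 and C2, with the oxygen bridging C8 and C4. C8, C9, C7 and C4 are each drawn with a defined configuration. Each reaction energy is taken between the separate, relaxed molecules of the two sides; all energies are electronic energies in the gas phase; both levels are run on one set of geometries, from B3LYP-D3(BJ)/def2-SVP. This step's reaction energy is -5.1 kcal/mol at M06-2X/def2-TZVP and -9.9 kcal/mol at ωB97M-V/def2-TZVP, a shift of -4.8 kcal/mol. Among the 4,069 steps counted for this class, the shift has its median at -2.7 kcal/mol; -4.1 kcal/mol to -1.8 kcal/mol holds eight of ten; this step, one of those counted, lies under that span. For a further step in this class, the estimate of the reaction energy at ωB97M-V/def2-TZVP is the value at M06-2X/def2-TZVP less 2.7 kcal/mol; 1.4 kcal/mol is the margin, that span's farthest reach from its median; the margin is on the shift between the two levels alone, not on how accurate either level is. On this step: -5.1 kcal/mol less 2.7 kcal/mol gives -7.8 kcal/mol; the calculation at ωB97M-V/def2-TZVP has -9.9 kcal/mol, a gap of 2.1 kcal/mol, outside the margin.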